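Bonds to make and break in `CC(C)C[C:4]1=[CH:9][CH:3]=[CH:1][C@@H:2]1[SiH3:5]>>CC(C)C[C@@:4]1([SiH3:5])[CH:9]=[CH:3][CH:1]=[CH:2]1`: Si5-C4 forms, Si5-C2 breaks. The ring has five atoms, C4, C9, C3, C1 and C2, and silicon moves from C2 to its ring neighbour C4. The double bonds shift as well: C4-C9 and C3-C1 drop to single bonds, while C2-C1 and C9-C3 rise to double bonds.

The pair for these notes is `CC(C)C[C:4]1=[CH:9][CH:3]=[CH:1][C@@H:2]1[SiH3:5]`, the isobutyl member, and `CO[C:4]1=[CH:9][CH:3]=[CH:1][C@@H:2]1[SiH3:5]`, the methoxy member. They differ only in the group on C4. That group sits directly on an atom that gains a bond, and C2, the atom that loses silicon, is next to it.

Open points: what does swapping the group do to the barrier, what happens to each silicon bond at the transition state, and where does each step end?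

Energies need a convention: here the level is ωB97M-V/def2-TZVP//B3LYP-D3(BJ)/def2-SVP in the gas phase, energies are told in electronic energy and a barrier is measured from the reactant at its lowest located minimum, save where something else is named. Going from the methoxy member to the isobutyl member lowers the barrier in electronic energy above the reactant at its lowest located minimum at ωB97M-V/def2-TZVP//B3LYP-D3(BJ)/def2-SVP in the gas phase by 5.7 kcal/mol, from 19.3 kcal/mol to 13.6 kcal/mol.

Next, each member's transition state, one bond at a time. The group stands on C4. Start with Si5-C4: how long is it at the two saddle points? Si5-C4 at the transition state of the methoxy member, 2.13 Å, and that bond at the transition state of the isobutyl member, 2.16 Å, are about the same. How far has that bond come in each member? For this question, the bond orders are of Wiberg's kind, in the IAO basis, at B3LYP-D3(BJ)/def2-SVP. The share of its change in bond order that Si5-C4 has made at the transition state of the isobutyl member, 53%, is smaller than that at the transition state of the methoxy member, 59%.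

Now Si5-C2, the bond on the neighbouring atom. Same two questions, length to begin with. Si5-C2 at the transition state of the methoxy member, 2.24 Å, is longer than that bond at the transition state of the isobutyl member, 2.15 Å. And how far has it come? The share of its change in bond order that Si5-C2 has made at the transition state of the isobutyl member, 50%, is smaller than that at the transition state of the methoxy member, 61%.

How do the two silicon distances stand against each other inside each member? Si5-C4 at the transition state of the methoxy member, 2.13 Å, is shorter than Si5-C2, 2.24 Å. Si5-C4 at the transition state of the isobutyl member, 2.16 Å, and Si5-C2, 2.15 Å, are about the same. Where on the path does each saddle point sit? The transition state of the methoxy member is late, and the transition state of the isobutyl member is central.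

Where does the step end, once silicon has settled on C4 and the ring carries its new double bonds? The reaction energy in electronic energy between the reactant and the product, each at its lowest located minimum at ωB97M-V/def2-TZVP//B3LYP-D3(BJ)/def2-SVP in the gas phase for the methoxy member, 14.1 kcal/mol, is higher than that for the isobutyl member, 3.5 kcal/mol.

One more pair of barriers belongs in these notes: the barrier in electronic energy above the reactant at its lowest located minimum at B3LYP-D3(BJ)/def2-SVP in the gas phase for the isobutyl member, 15.3 kcal/mol, is lower than that for the methoxy member, 20.9 kcal/mol.

Does the barrier go along with the Si5-C2 distance at the transition state?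

In this pair the lower barrier in electronic energy above the reactant at its lowest located minimum at ωB97M-V/def2-TZVP//B3LYP-D3(BJ)/def2-SVP in the gas phase goes with the shorter Si5-C2 distance at the transition state.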